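On seeing the structures, a forecaster would look first at the five-membered ring with its two neighbouring nitrogens. The step as drawn is `Clc1ccccc1[C:5]1(c2ccccc2Cl)[N:9]=[N:2][CH2:1][S:6]1>>Clc1ccccc1[C-:5](c1ccccc1Cl)[S+:6]=[CH2:1].[N:9]#[N:2]`.

As drawn, from left to right, this step is a loss of dinitrogen from a 2,5-dihydro-1,3,4-thiadiazole to a reactive thiocarbonyl ylide, which goes on to a thiirane in the Barton-Kellogg olefination.

C5 carries two aryl rings, each with a chlorine on the carbon next to the point of attachment, and it is also bonded to S6. C1 is a plain methylene between N2 and S6. Two bonds break, C1-N2 and N9-C5. What goes off is dinitrogen, and what remains is the chain of C1, S6 and C5.

The forecaster reasoned that the barrier would rest on these two breaking bonds alone. It also thought that the two bonds would behave differently. The forecaster expected N9-C5 to stretch the further, since a fully substituted carbon should give up its nitrogen readily and the charge building on C5 should spread into both aryl rings. The forecaster assumed that C1-N2 at the simple methylene would stretch only moderately. The forecaster judged the height from the thought that rings of this kind should lose dinitrogen under mild heating and should still keep at room temperature. The forecaster pictured a central transition state, because one bond should have gone further than the other and the ylide should be only partly developed.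

Now the calculation, and the height of the climb comes up for a start. Unless something else is named, an energy here is an electronic energy at ωB97M-V/def2-TZVP on geometries from B3LYP-D3(BJ)/def2-SVP in the gas phase, and a barrier is counted from the reactant at its lowest located minimum. In the calculation, opening this ring costs a 24.8 kcal/mol barrier in electronic energy above the reactant at its lowest located minimum at ωB97M-V/def2-TZVP//B3LYP-D3(BJ)/def2-SVP in the gas phase. The blind forecast of 27.0 kcal/mol for the barrier in electronic energy above the reactant at its lowest located minimum at ωB97M-V/def2-TZVP//B3LYP-D3(BJ)/def2-SVP in the gas phase was 2.2 kcal/mol too high. From the ring to the ylide and dinitrogen, the calculation has a -3.8 kcal/mol reaction energy in electronic energy between the separate, relaxed molecules of the two sides at ωB97M-V/def2-TZVP//B3LYP-D3(BJ)/def2-SVP in the gas phase. The path has a single stage.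

Next come the two breaking bonds, beginning at the methylene end. The optimised ring has C1-N2 measuring 1.47 Å at the reactant end of the path, and the saddle point has C1-N2 measuring 1.84 Å at the transition state. The forecast of 1.95 Å for C1-N2 was 0.11 Å too long, which counts as a hit.

At the diaryl carbon the same comparison runs from N9-C5 measuring 1.50 Å at the reactant end of the path to N9-C5 measuring 2.24 Å at the transition state. The forecast of 2.30 Å for N9-C5 was 0.06 Å too long, which counts as a hit. Side by side, N9-C5 at the transition state, 2.24 Å, is longer than C1-N2, 1.84 Å.

Lengths are one measure, and bond orders tell how much of each bond is left. The bond orders are of Wiberg's kind, in the IAO basis and the charges are IAO charges, at B3LYP-D3(BJ)/def2-SVP. At the top of the climb the two breaking bonds show C1-N2 with a bond order of 0.56 at the transition state and N9-C5 with a bond order of 0.35. In the same structure the bond between the nitrogens and the two bonds to sulfur show N2-N9 with a bond order of 2.47, C1-S6 with a bond order of 1.18 and C5-S6 with a bond order of 1.15.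

How far have the breaking bonds come on the way from ring to products? C1-N2 has made 45% of its change in bond order at the transition state, and N9-C5 has made 63% of its change in bond order. The two breaking bonds have made 54% of their change in bond order on average, with a synchronicity of 0.83 at the transition state. As to where the saddle point sits between the two ends of the path, the blind forecast that the transition state would be central holds: this is a central transition state.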